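The ring `[cH:5]1[cH:7][cH:11][n:4][n:1][cH:3]1` has six members, among them two neighbouring nitrogen atoms. In this ring C3 carries one hydrogen and stands next to N1, while C11 carries one hydrogen and stands next to N4. In `O=C(c1ccco1)[CH:8]=[CH2:2]` the carbonyl group, with its furan ring, sits on C8, and C2 is the unsubstituted methylene end of the vinyl group. The step as drawn is `[cH:5]1[cH:7][cH:11][n:4][n:1][cH:3]1.O=C(c1ccco1)[CH:8]=[CH2:2]>>O=C(c1ccco1)[C@@H:8]1[C@@H:3]2[CH:5]=[CH:7][C@@H:11]([N:4]=[N:1]2)[CH2:2]1`. Two bonds form, C11-C2 and C3-C8. C2-C8 drops to a single bond, while N4-N1 and C5-C7 each rise to a double bond. C3 and C11 end up joined by three bridges: N1 and N4, C5 and C7, and C8 and C2. The step drawn here, read from left to right, is a Diels-Alder reaction of an azine with an alkene.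

From these structures the forecaster reasoned that both partners would be poor in electrons. It reasoned that the ring would also have to give up its aromatic stabilisation, and the barrier was expected to stand above that of an ordinary diene with an enone. The forecaster thought that C2 would attract attack through its larger orbital lobe, while C8 would be shielded by the acyl group. It concluded that C11-C2 should change ahead of C3-C8. The forecaster argued that bond making would have to go some way before the energy could turn down; that would put the transition state midway along the path. It concluded that no intermediate could arise and that the path would run in one stage.

What follows is electronic energy at B3LYP-D3(BJ)/def2-SVP in the gas phase, with each barrier counted from the complex of the two partners, wherever nothing else is named. By bond order is meant the Wiberg bond order in the IAO basis, by charge the IAO charge. The atoms to look at are the two pairs that become bonded, C11 with C2 and C3 with C8. 3% into the stretch of the path in which the bonds change, the electronic energy at B3LYP-D3(BJ)/def2-SVP in the gas phase stands at 8.7 kcal/mol above the complex of the two partners; C11-C2 is 2.55 Å long (bond order 0.07), C3-C8 is 2.70 Å long (0.04).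

Where does the transition state lie? The transition state is reached at 53% of the stretch of the path in which the bonds change. How high does it stand? The calculation places it at a barrier of 26.2 kcal/mol in electronic energy above the complex of the two partners at ωB97M-V/def2-TZVP//B3LYP-D3(BJ)/def2-SVP in the gas phase, beside a barrier of 25.0 kcal/mol in electronic energy above the complex of the two partners at B3LYP-D3(BJ)/def2-SVP in the gas phase. The blind forecast of 33.0 kcal/mol for the barrier in electronic energy above the complex of the two partners at B3LYP-D3(BJ)/def2-SVP in the gas phase came out 8.0 kcal/mol too high. On the place of this saddle point, the blind forecast that the transition state would be central holds: early or late is judged here by the bond orders: on average the two forming bonds have come 45% of their way at the transition state (early under 40%, late over 60%), which makes it central; the place on the way, in per cent of the stretch, is a second measure.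

Next in view are C11-C2 and C3-C8 themselves. C11-C2 has made half of its change by 51% of the stretch of the path in which the bonds change, and C3-C8 has made half of its change by 63% of that stretch. For the sequence of these two bonds, the blind forecast that C11-C2 would change before C3-C8 along the path has the numbers leaning in its favour: they put C11-C2 ahead, though not by enough on every measure for a firm call.

The same four atoms, C11, C2, C3 and C8, are the ones to look at on the far side of the saddle point. 75% into the stretch of the path in which the bonds change, the electronic energy at B3LYP-D3(BJ)/def2-SVP in the gas phase stands at 17.6 kcal/mol above the complex of the two partners; C11-C2 is 1.72 Å long (bond order 0.81), C3-C8 is 2.04 Å long (0.61). The path goes on beyond the point at 75% of that stretch: the energy there is still 19.1 kcal/mol above the minimum at the product end of the path. The calculation gives a reaction energy that comes to -1.5 kcal/mol in electronic energy between the minima at the two ends of the path at B3LYP-D3(BJ)/def2-SVP in the gas phase. The blind forecast that the path would run in one stage holds: along the path the bonds change in one stage. For steps of this kind the more reliable ωB97M-V/def2-TZVP puts the reaction energy about 6 kcal/mol lower than B3LYP-D3(BJ)/def2-SVP does, which would make it about -8 kcal/mol for this step.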